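Look at what sits on the reacting atoms in `C/[C:4](C1OCCO1)=[S+:7]\[O-:9].FC(F)(F)[C:2]#[CH:3]>>C[C@@:4]1(C2OCCO2)[S:7][O:9][C:2](C(F)(F)F)=[CH:3]1`. C4 carries a methyl group and a dioxolane ring, and it is double-bonded to S7, which bears O9. On the alkyne, C2 carries the trifluoromethyl group and C3 carries a hydrogen. Which bonds are new? They are C4-C3 and O9-C2, so a five-membered ring closes through C4, C3, C2, O9 and S7. C4-S7 drops to a single bond, and C3-C2 ends as a double bond.

The step drawn here, read from left to right, is a 1,3-dipolar cycloaddition of a sulfine (a thiocarbonyl oxide) to an alkyne.

How high should the climb be? The forecaster reasoned that an electron-rich dipole and an electron-poor alkyne would make a good match. It expected that match to lower the barrier. The methyl group and the dioxolane ring on C4 should push it back up, and the alkyne should do the same as a poor dipolarophile. The forecaster judged that these effects would offset each other.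

And the overall energy of the step? The forecaster reasoned that two new bonds would repay the loss of the alkyne pi bond and the weak carbon-sulfur pi bond. It expected a downhill step. The weak sulfur-oxygen bond in the product should moderate that descent.

One convention before we go on: unless something else is named, an energy here is an electronic energy at ωB97M-V/def2-TZVP on geometries from B3LYP-D3(BJ)/def2-SVP in the gas phase, and a barrier is counted from the separated molecules. For the saddle point, the calculation gives a 20.6 kcal/mol barrier in electronic energy above the separated molecules at ωB97M-V/def2-TZVP//B3LYP-D3(BJ)/def2-SVP in the gas phase. The blind forecast of 17.0 kcal/mol for the barrier in electronic energy above the separated molecules at ωB97M-V/def2-TZVP//B3LYP-D3(BJ)/def2-SVP in the gas phase lies 3.6 kcal/mol under the calculated value.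

Now take the kinds of energy in turn. Zero-point energy brings you to a 21.5 kcal/mol barrier in electronic energy with zero-point energy above the separated molecules at ωB97M-V/def2-TZVP//B3LYP-D3(BJ)/def2-SVP in the gas phase. Enthalpy comes next, with a 21.0 kcal/mol barrier in enthalpy above the separated molecules at ωB97M-V/def2-TZVP//B3LYP-D3(BJ)/def2-SVP in the gas phase. Free energy gives you a 34.2 kcal/mol barrier in free energy (harmonic, 1 atm) above the separated molecules at ωB97M-V/def2-TZVP//B3LYP-D3(BJ)/def2-SVP in the gas phase.

What does the treatment of low modes after Grimme do? It gives each vibration an entropy between that of a harmonic oscillator and that of a free rotor, closer to the rotor the softer the vibration. With that treatment you have a 35.1 kcal/mol barrier in free energy (low modes after Grimme, 1 atm) above the separated molecules at ωB97M-V/def2-TZVP//B3LYP-D3(BJ)/def2-SVP in the gas phase.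

Now change the standard state. The harmonic treatment comes to a 32.3 kcal/mol barrier in free energy (harmonic, 1 M) above the separated molecules at ωB97M-V/def2-TZVP//B3LYP-D3(BJ)/def2-SVP in the gas phase. The treatment after Grimme comes to a 33.2 kcal/mol barrier in free energy (low modes after Grimme, 1 M) above the separated molecules at ωB97M-V/def2-TZVP//B3LYP-D3(BJ)/def2-SVP in the gas phase.

From where do you count? So far every barrier began at the separated molecules. The two partners also form a complex. Counted from there, the calculation has a 24.1 kcal/mol barrier in electronic energy above the complex of the two partners at ωB97M-V/def2-TZVP//B3LYP-D3(BJ)/def2-SVP in the gas phase. The same starting point carries a 26.1 kcal/mol barrier in free energy (low modes after Grimme, 1 M) above the complex of the two partners at ωB97M-V/def2-TZVP//B3LYP-D3(BJ)/def2-SVP in the gas phase.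

Where does the step lead? The step has a reaction energy of -52.6 kcal/mol in electronic energy between the minima at the two ends of the path at ωB97M-V/def2-TZVP//B3LYP-D3(BJ)/def2-SVP in the gas phase. It also has a reaction energy of -60.5 kcal/mol in electronic energy between the minima at the two ends of the path at B3LYP-D3(BJ)/def2-SVP in the gas phase. The calculation adds a reaction energy of -56.9 kcal/mol in electronic energy between the separate, relaxed molecules of the two sides at ωB97M-V/def2-TZVP//B3LYP-D3(BJ)/def2-SVP in the gas phase. The blind forecast of -38.0 kcal/mol for the reaction energy in electronic energy between the separate, relaxed molecules of the two sides at ωB97M-V/def2-TZVP//B3LYP-D3(BJ)/def2-SVP in the gas phase lies 18.9 kcal/mol over the calculated value.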